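In `COC[C:3][F:9].C1CC1[SiH3:5]>>COC[C@@H:3]([F:9])[SiH2:5]C1CC1`, the reacting carbon C3 of the left-hand molecule carries a fluorine, F9, and a methoxymethyl group, and these two are its only substituents. As drawn, from left to right, this step is an insertion of a singlet carbene into the Si-H bond of a hydrosilane. The partner is cyclopropylsilane: its silicon Si5 bears the cyclopropyl group and three hydrogens, among them H5, the one that reacts. The product side holds a single molecule, a silane that carries the fluorine and the methoxymethyl group on the same carbon. New on this side are the C3-Si5 bond and the C3-H5 bond; the Si5-H5 bond is gone. C3 in the product has four different substituents, namely F9, the former H5, Si5 and the methoxymethyl group, and is drawn with one defined configuration. Si5 in the product bears C3, the cyclopropyl group and two hydrogens. The geometries come from B3LYP-D3(BJ)/def2-SVP and stay the same at both levels; each reaction energy is taken between the separate, relaxed molecules of the two sides; the comparison is of electronic energies in the gas phase. This step's reaction energy reads -81.1 kcal/mol at B3LYP/def2-SVP and -87.4 kcal/mol at B3LYP-D3(BJ)/def2-SVP: a shift of -6.3 kcal/mol. Over 39 counted steps of this class, the same change of level shifts the reaction energy by -6.7 kcal/mol in the median, by -8.3 kcal/mol to -5.0 kcal/mol in eight of ten; this step is among those counted and lies inside that span. Given a further step of the class, the estimate of the reaction energy at B3LYP-D3(BJ)/def2-SVP is the value at B3LYP/def2-SVP less 6.7 kcal/mol, usually to within 1.7 kcal/mol, that span's farthest reach from its median; that margin is on the change of level alone. Worked on this step, -81.1 kcal/mol less 6.7 kcal/mol makes -87.8 kcal/mol, where B3LYP-D3(BJ)/def2-SVP gives -87.4 kcal/mol, 0.4 kcal/mol away, inside the margin.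

How often such an estimate holds was counted on some computed cases of the class; for further cases it may hold less often.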